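What is the barrier of this step, and on which kind of energy and which starting point does its value rest?

In `Clc1ccc([C:7]#[N+:2][S-:8])cc1.C[C:4](C=O)=[CH2:1]>>C[C@@:4]1(C=O)[S:8][N:2]=[C:7](c2ccc(Cl)cc2)[CH2:1]1`, C7 carries the chlorophenyl ring and is bound to N2, and N2 is bound to S8; on the alkene, C4 carries a methyl group and the aldehyde group, while C1 is a methylene end. Two bonds form, C7-C1 and S8-C4, while C1-C4 drops to a single bond and C7-N2 drops from a triple to a double bond. The step drawn here, read from left to right, is a 1,3-dipolar cycloaddition of a nitrile sulfide to an alkene.

The forecaster reasoned that a fragile high-energy nitrile sulfide and an activated alkene would have a small gap between their frontier orbitals, which should keep the barrier low. It thought that the new quaternary centre at C4 and the s-cis arrangement would each add some cost. The forecaster expected a strongly negative reaction energy, since two new single bonds would replace two pi components; it reasoned that a charge-separated dipole becoming a neutral ring should add to that.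

Unless something else is named, an energy here is an electronic energy at ωB97M-V/def2-TZVP on geometries from B3LYP-D3(BJ)/def2-SVP in the gas phase, and a barrier is counted from the separated molecules. For the saddle point the calculation finds an 8.2 kcal/mol barrier in electronic energy above the separated molecules at ωB97M-V/def2-TZVP//B3LYP-D3(BJ)/def2-SVP in the gas phase. The blind forecast of 9.5 kcal/mol for the barrier in electronic energy above the separated molecules at ωB97M-V/def2-TZVP//B3LYP-D3(BJ)/def2-SVP in the gas phase lies 1.3 kcal/mol over the calculated value and counts as a hit.

The next rung is a 9.0 kcal/mol barrier in electronic energy with zero-point energy above the separated molecules at ωB97M-V/def2-TZVP//B3LYP-D3(BJ)/def2-SVP in the gas phase. Then comes an 8.7 kcal/mol barrier in enthalpy above the separated molecules at ωB97M-V/def2-TZVP//B3LYP-D3(BJ)/def2-SVP in the gas phase.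

The free energy of activation is the difference in Gibbs free energy between the saddle point and its starting state, the quantity that enters the rate of a step. The plain harmonic treatment yields a 21.2 kcal/mol barrier in free energy (harmonic, 1 atm) above the separated molecules at ωB97M-V/def2-TZVP//B3LYP-D3(BJ)/def2-SVP in the gas phase. A change of standard state leads to a 19.3 kcal/mol barrier in free energy (harmonic, 1 M) above the separated molecules at ωB97M-V/def2-TZVP//B3LYP-D3(BJ)/def2-SVP in the gas phase. With the low modes handled differently, the figure is a 22.0 kcal/mol barrier in free energy (low modes after Grimme, 1 atm) above the separated molecules at ωB97M-V/def2-TZVP//B3LYP-D3(BJ)/def2-SVP in the gas phase. The final entry, with both settings changed, is a 20.1 kcal/mol barrier in free energy (low modes after Grimme, 1 M) above the separated molecules at ωB97M-V/def2-TZVP//B3LYP-D3(BJ)/def2-SVP in the gas phase.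

All of these figures count from the separated molecules. A second starting point brings a 14.8 kcal/mol barrier in electronic energy above the complex of the two partners at ωB97M-V/def2-TZVP//B3LYP-D3(BJ)/def2-SVP in the gas phase. The same zero carries a 15.7 kcal/mol barrier in free energy (low modes after Grimme, 1 M) above the complex of the two partners at ωB97M-V/def2-TZVP//B3LYP-D3(BJ)/def2-SVP in the gas phase. One saddle point stands behind both zeros. For the gap between them, counted from the complex of the two partners the barrier in electronic energy at B3LYP-D3(BJ)/def2-SVP in the gas phase is 8.8 kcal/mol higher than counted from the separated molecules. The depth of the complex is no sharp number here: in a double-zeta basis close partners borrow each other's basis functions, and that lowers both the complex and the transition state by a few kcal/mol against the separated molecules.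

What remains is where the step leads. The two sides show a -49.7 kcal/mol reaction energy in electronic energy between the separate, relaxed molecules of the two sides at ωB97M-V/def2-TZVP//B3LYP-D3(BJ)/def2-SVP in the gas phase. The blind forecast of -46.0 kcal/mol for the reaction energy in electronic energy between the separate, relaxed molecules of the two sides at ωB97M-V/def2-TZVP//B3LYP-D3(BJ)/def2-SVP in the gas phase lies 3.7 kcal/mol over the calculated value. The path ends with a -43.2 kcal/mol reaction energy in electronic energy between the minima at the two ends of the path at ωB97M-V/def2-TZVP//B3LYP-D3(BJ)/def2-SVP in the gas phase. Beside it stands a -32.9 kcal/mol reaction energy in electronic energy between the minima at the two ends of the path at B3LYP-D3(BJ)/def2-SVP in the gas phase.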